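Question: in `NC(=O)[C@@H:2]([CH3:3])[O:7][CH:6]=[O:5]>>NC(=O)[CH:2]=[CH2:3].[O:7]=[CH:6][OH:5]`, which bonds change between which atoms, and what sits at those atoms?

The ring of reacting atoms at the saddle point has six members: C2, C3, H3, O5, C6 and O7. As drawn, from left to right, this step is an ester pyrolysis (syn elimination of an acid from a carboxylic or carbonic ester).

The reactant `[CH3:3][C@@H:2]([O:7][CH:6]=[O:5])C(N)=O` is a formate ester. C2 is a stereocentre and bears four different groups: one hydrogen, the methyl carbon C3, the ester oxygen O7 and a primary amide group, whose carbon is joined directly to C2. C3 bears three hydrogens, and H3 is one of them. O7 links C2 to C6, the formyl carbon, which bears one hydrogen of its own and O5 by a double bond. O5 is the carbonyl oxygen of the ester and bears no hydrogen. Along the chain of bonds, C3 and O5 stand four bonds apart: C3-C2, C2-O7, O7-C6 and C6-O5.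

Of the six bonds that change, one forms, two break and three change their order. H3 passes from carbon to oxygen: H3-C3 breaks and H3-O5 forms. C2-O7 breaks, and this parts the ester at its alkyl side. C3-C2 rises to a double bond. O7-C6 rises to a double bond, and C6-O5 drops to a single bond, so the two oxygens on C6 trade their roles. The primary amide group, the hydrogen on C2 and the hydrogen on C6 keep their bonds.

New in acrylamide, `[CH2:3]=[CH:2]C(N)=O`, is the double bond between C2 and C3: C2 now bears the amide group and one hydrogen and is no stereocentre, and C3 is a methylene end. New in formic acid, `[O:7]=[CH:6][OH:5]`, is the hydroxyl group: O5 now bears the former H3, and O7 is the carbonyl oxygen on C6.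

B3LYP-D3(BJ)/def2-SVP for energies, geometries and harmonic frequencies alike, an ideal gas at 298.15 K and 1 atm; in this class one molecule passes through the saddle point, and barriers count from the reactant at its lowest located minimum. Added here are the changes in zero-point energy and thermal enthalpy and the entropy term, which is minus the temperature times the change in entropy. A correction of -5.5 kcal/mol leads from 48.2 kcal/mol in electronic energy to 42.7 kcal/mol in free energy. By itself the entropy term is -0.9 kcal/mol: on one molecule's way to the saddle point, translation and nearly all rotation stay as they were. In the 208 reactions counted for this class the median correction is -4.8 kcal/mol, four in five from -5.8 kcal/mol to -3.8 kcal/mol; here it lies inside that range. For a further reaction of the class: its electronic barrier less 4.8 kcal/mol, margin 1.0 kcal/mol: enough in at least four of five counted reactions. Here: 43.4 kcal/mol with the median correction, 42.7 kcal/mol by the calculation: 0.7 kcal/mol apart, inside the margin.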